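What happens to each atom in this step, and how high is its barrier?

Read the groups off the drawing: `CC(=O)c1ccc([C:9]2=[CH:4][CH2:8][N:7]=[N:6][CH2:5]2)cc1>>CC(=O)c1ccc([C:9]([CH:4]=[CH2:8])=[CH2:5])cc1.[N:7]#[N:6]`. The step drawn here, read from left to right, is a retro-Diels-Alder loss of dinitrogen from a 3,6-dihydropyridazine to a diene.

The reactant holds one ring of six atoms, four carbons and two nitrogens, and that ring carries a single substituent, an aryl group. This aryl group is a benzene ring attached at C9, with an acetyl group para to the attachment. Go round the ring from C9. C9 is an alkene carbon with no hydrogen; it bears the aryl group and is double-bonded to C4. C4 bears one hydrogen. C8, next along, is a methylene carbon joined to N7. N7 is double-bonded to N6, and N6 is joined to C5, a second methylene carbon, which closes the ring back to C9. Each nitrogen therefore has one ring carbon as its neighbour, and each of these two carbons bears two hydrogens and no other group. The aryl group stands on C9, directly next to C5 and C4. None of the bonds of the acetyl group changes.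

Now the changes. Two bonds break: C8-N7 and C5-N6. N6-N7 rises to a triple bond, and the two nitrogens leave as dinitrogen, the second product. In the carbon part, C8-C4 and C9-C5 each rise to a double bond, and C4-C9 drops to a single bond. New in the organic product is an open chain of four carbons with two double bonds: C5 and C8 are now terminal methylene carbons, and C9 bears the aryl group at the inner position of the chain.

Gas phase, electronic energies, barriers from the reactant at its lowest located minimum; the geometries come from B3LYP-D3(BJ)/def2-SVP. This step's barrier reads 11.6 kcal/mol at M06-2X/def2-TZVP and 12.8 kcal/mol at ωB97M-V/def2-TZVP, a move by +1.2 kcal/mol. Among the 326 steps of its class computed alike the median move is +1.1 kcal/mol; between +0.9 kcal/mol and +1.5 kcal/mol lie eight of ten: this step lies inside that span. Add the class's median to a barrier at M06-2X/def2-TZVP: in eight of ten or more of these steps the sum lay within 0.4 kcal/mol of the barrier at ωB97M-V/def2-TZVP; on a next step of the class allow for as much. For this step too the sum came within the allowance: 12.7 kcal/mol, 0.1 kcal/mol from its barrier at ωB97M-V/def2-TZVP.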